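Before any number, what do the drawn structures show? The reactant `[H]/[N:5]=[CH:2]\[C:9](C)=[C:7]=C` is an open chain. N5 carries one hydrogen and is double-bonded to C2, which also carries one hydrogen. C2 is single-bonded to C9, and C9 bears a methyl group. C9 is double-bonded to C7, and C7 is double-bonded in turn to a terminal methylene end, so C7 is the middle carbon of an allene unit.

The product `C=[C:7]1[NH:5][CH:2]=[C:9]1C` is a ring of four atoms in which N5 still carries its hydrogen. What has to happen to get there? N5-C7 forms. C9-C7 drops to a single bond. C9-C2 rises to a double bond. C2-N5 drops to a single bond. The methylene end stays double-bonded to C7 and lies outside the ring, and the methyl group stays on C9. At the saddle point the reacting atoms form a ring of four atoms.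

How high is the barrier for this closure, and how far does the answer depend on the level that is asked? A convention has to be fixed before either question means anything: unless something else is named, an energy here is an electronic energy at B3LYP-D3(BJ)/def2-SVP in the gas phase, and a barrier is counted from the minimum at the reactant end of the path. The saddle point and the minima on both sides were optimised at B3LYP-D3(BJ)/def2-SVP, and every other level is a single point on those geometries.

What does the geometry's own level say? The closure has a barrier of 46.5 kcal/mol in electronic energy above the minimum at the reactant end of the path at B3LYP-D3(BJ)/def2-SVP in the gas phase. And where does the ring end up against the open chain? The computed answer is a reaction energy in electronic energy between the minima at the two ends of the path at B3LYP-D3(BJ)/def2-SVP in the gas phase that comes to 5.1 kcal/mol.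

What remains when the dispersion correction is left off and the basis set is kept? The single points yield a barrier of 46.7 kcal/mol in electronic energy above the minimum at the reactant end of the path at B3LYP/def2-SVP//B3LYP-D3(BJ)/def2-SVP in the gas phase. As a difference, in electronic energy in the gas phase, the change from B3LYP-D3(BJ)/def2-SVP to B3LYP/def2-SVP//B3LYP-D3(BJ)/def2-SVP moves the barrier, counted from the minimum at the reactant end of the path, by 0.1 kcal/mol, which counts as about the same. For the two ends of the path this level has a reaction energy in electronic energy between the minima at the two ends of the path at B3LYP/def2-SVP//B3LYP-D3(BJ)/def2-SVP in the gas phase that comes to 4.6 kcal/mol.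

Next comes a level with another functional and another basis set. Here the calculation finds a barrier of 48.1 kcal/mol in electronic energy above the minimum at the reactant end of the path at M06-2X/def2-TZVP//B3LYP-D3(BJ)/def2-SVP in the gas phase. Against the starting value, in electronic energy in the gas phase, the change from B3LYP-D3(BJ)/def2-SVP to M06-2X/def2-TZVP//B3LYP-D3(BJ)/def2-SVP raises the barrier, counted from the minimum at the reactant end of the path, by 1.6 kcal/mol. The two minima are separated by a reaction energy in electronic energy between the minima at the two ends of the path at M06-2X/def2-TZVP//B3LYP-D3(BJ)/def2-SVP in the gas phase that comes to 4.6 kcal/mol.

One level is left, with the same basis set as the one just asked. What does it say of the ring against the chain? It returns a reaction energy in electronic energy between the minima at the two ends of the path at ωB97M-V/def2-TZVP//B3LYP-D3(BJ)/def2-SVP in the gas phase that comes to 4.1 kcal/mol. For the closure itself it has a barrier of 46.7 kcal/mol in electronic energy above the minimum at the reactant end of the path at ωB97M-V/def2-TZVP//B3LYP-D3(BJ)/def2-SVP in the gas phase. Set beside the geometry's own level, in electronic energy in the gas phase, the change from B3LYP-D3(BJ)/def2-SVP to ωB97M-V/def2-TZVP//B3LYP-D3(BJ)/def2-SVP moves the barrier, counted from the minimum at the reactant end of the path, by 0.2 kcal/mol, which counts as about the same.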